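`CSc1ccc([N:9]=[N+:2]=[N-:4])cc1.N#C/[CH:1]=[CH:6]/C#N`

Each azide carries its group on N9, the end nitrogen of the chain N9, N2, N4. In one reaction that group is a 4-(methylthio)phenyl ring, and in the other it is a phenylsulfonyl group, bound through sulfur. The alkene is the same in both, with one cyano group on C1 and one on C6. Drawn out, the two reactions are `CSc1ccc([N:9]=[N+:2]=[N-:4])cc1.N#C/[CH:1]=[CH:6]/C#N>>CSc1ccc([N:9]2[N:2]=[N:4][C@H:6](C#N)[C@H:1]2C#N)cc1` and `O=S(=O)(c1ccccc1)[N:9]=[N+:2]=[N-:4].N#C/[CH:1]=[CH:6]/C#N>>N#C[C@@H:1]1[N:9](S(=O)(=O)c2ccccc2)[N:2]=[N:4][C@H:6]1C#N`.

Both make the same two new bonds: N9-C1 forms and N4-C6 forms, while C1-C6 and N9-N2 each drop to a single bond. Each product is drawn with a ring of five atoms. The one change sits directly on N9, an atom that gains a bond.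

What would one expect from these structures alone? The forecaster reasoned that the shared alkene would act as the acceptor, with its two cyano groups pulling density out of the double bond. It argued that the barrier would then hang on how easily the azide gave up electrons. The forecaster expected the methylthio group to push density through the ring onto N9 and on to N4. It pictured both nitrogens as better partners for the cyano-bearing carbons. The sulfonyl group was expected to drain the azide chain and make both nitrogens poorer partners. That azide would then meet the alkene as one acceptor facing another. The forecaster concluded that the 4-(methylthio)phenyl member would have the lower barrier, and it guessed a size for the gap.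

Barriers are counted from the separated molecules; unless something else is named they are given in electronic energy, in the gas phase, at ωB97M-V/def2-TZVP//B3LYP-D3(BJ)/def2-SVP. The blind forecast that the 4-(methylthio)phenyl member would have the lower barrier holds: the barrier in electronic energy above the separated molecules at ωB97M-V/def2-TZVP//B3LYP-D3(BJ)/def2-SVP in the gas phase for the phenylsulfonyl member, 20.9 kcal/mol, is higher than that for the 4-(methylthio)phenyl member, 17.2 kcal/mol. As to the size of the gap, the blind forecast of 4.0 kcal/mol for the gap by which the 4-(methylthio)phenyl member would lie below the other, both barriers taken in electronic energy above the separated molecules at ωB97M-V/def2-TZVP//B3LYP-D3(BJ)/def2-SVP in the gas phase, came out 0.3 kcal/mol too large, which counts as a hit. From one member to the other, the barrier in electronic energy above the separated molecules at ωB97M-V/def2-TZVP//B3LYP-D3(BJ)/def2-SVP in the gas phase of the 4-(methylthio)phenyl member lies 3.7 kcal/mol below that of the phenylsulfonyl member.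

The next question concerns the transition states. Bond orders are Wiberg bond orders in the IAO basis and charges are IAO charges, at B3LYP-D3(BJ)/def2-SVP. The varied group stands on N9. The bond to ask about is N9-C1, with N4-C6 beside it. N4-C6 and N9-C1 are about equally far along at the transition state of the 4-(methylthio)phenyl member. N9-C1 and N4-C6 are about equally far along at the transition state of the phenylsulfonyl member. Set side by side, the two members are about the same in the share of its change in bond order that N9-C1 has made, the share of its change in bond order that N4-C6 has made, the charge on N4 and the charge on C6, all at the transition state. On the position along the path, the transition state is central in both members.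

What of the atoms at the new bond N9-C1? At N9 itself, the charge on N9 at the transition state of the 4-(methylthio)phenyl member, -0.13 e, is more positive than that at the transition state of the phenylsulfonyl member, -0.41 e. C1, the partner of N9, carries a charge of -0.12 e on C1 at the transition state of the 4-(methylthio)phenyl member and a charge of -0.10 e on C1 at the transition state of the phenylsulfonyl member.

Where does each step end? The reaction energy in electronic energy between the separate, relaxed molecules of the two sides at ωB97M-V/def2-TZVP//B3LYP-D3(BJ)/def2-SVP in the gas phase for the 4-(methylthio)phenyl member, -21.1 kcal/mol, is lower than that for the phenylsulfonyl member, -18.5 kcal/mol.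

How far does the barrier gap hang on the method? The barrier in electronic energy above the separated molecules at B3LYP-D3(BJ)/def2-SVP in the gas phase for the 4-(methylthio)phenyl member, 12.6 kcal/mol, is lower than that for the phenylsulfonyl member, 14.4 kcal/mol.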